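In `C[C@@H]1[C@@H](C)[C@H:1]2[CH:9]=[CH:5][C@@H:7]1[N:8]=[N:6]2>>C[C@@H]1[C@@H](C)[CH:1]=[CH:9][CH:5]=[CH:7]1.[N:8]#[N:6]` the bonds C7-N8 and N6-C1 break, and no bond forms between atoms that start apart. The reactant is one neutral molecule in which C1 and C7 are linked along three paths. One path runs through two nitrogen atoms joined by a double bond, with N6 attached to C1 and N8 attached to C7. Another runs through two carbons joined by a double bond, each carrying one hydrogen, with C9 attached to C1 and C5 attached to C7. The third runs through two saturated ring carbons bonded to each other, one next to C1 and one next to C7, and each of these carries a methyl group and a hydrogen. C1 and C7 each carry one hydrogen and no other group. N8-N6 rises to a triple bond in the departing dinitrogen. C1-C9 and C7-C5 rise to double bonds, C9-C5 drops to a single bond, and C1 and C7 each now bear a double bond in place of the bond to nitrogen. The hydrocarbon product is a six-membered carbon ring.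

We have computed 37 reactions of this reaction's class ourselves and counted them into a card (a summary in numbers, counted over reactions of one class); as drawn, each of them is a retro-Diels-Alder loss of dinitrogen from the bridged adduct of an azine and an alkene or allene; these reactions all start from the adduct of 3-methyl-1,2,4,5-tetrazine, pyridazine or a 1,2,4-triazine, and ethene, a monosubstituted alkene, an (E)-1,2-disubstituted alkene, a 1,1-disubstituted alkene or a cyclopropene; in all they have 9 to 12 non-hydrogen atoms. The setting: electronic energy, ωB97M-V/def2-TZVP//B3LYP-D3(BJ)/def2-SVP, the gas phase; a barrier is measured from the minimum at the reactant end of the path. On the card the middle eight tenths of the barriers run from 8.8 kcal/mol to 11.4 kcal/mol, around a median of 10.0 kcal/mol. On its own members, one left out at a time, the card's estimate errs by 0.8 kcal/mol on the mean and stays within two kcal/mol for 92% of them. The card's estimate for this reaction, made without it, comes to 10.0 kcal/mol. For this reaction the calculation gives a barrier of 10.2 kcal/mol. That lies inside the span of the card's middle eight tenths. The estimate missed by 0.2 kcal/mol, too low; that is smaller than the card's mean error of 0.8 kcal/mol. Of the two breaking bonds the card counts, in each reaction, the shorter and the longer; at the saddle point, for the shorter breaking bond (N6-C1 here) the card's middle eight tenths run from 1.79 Å to 1.82 Å, the card's estimate is 1.81 Å, the calculated length 1.82 Å; for the longer breaking bond (C7-N8 here) the card's middle eight tenths run from 1.81 Å to 1.84 Å, the card's estimate is 1.83 Å, the calculated length 1.83 Å.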